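Groups to begin with. Partner A is `C[C:5](C)=[O+:4][O-:8]`, which bears O4, C5 and O8, and partner B is `CCC([SH:6])CC`, which bears H6 and S6. C5 carries two methyl groups and a double bond to O4; O4 has the formal plus charge and the terminal O8 has the formal minus. S6 sits on a secondary carbon with two ethyl groups, and H6 sits on S6.

The whole step as drawn: `C[C:5](C)=[O+:4][O-:8].CCC(CC)[SH:6]>>CCC(CC)[S:6][C:5](C)(C)[O:4][OH:8]`. As drawn, from left to right, this step is an addition of the S-H bond of a single thiol molecule across a carbonyl oxide, computed in the gas phase.

Reading the two sides, C5-S6 forms, O8-H6 forms, S6-H6 breaks, and C5-O4 drops to a single bond. On the product side C5 carries four groups: S6, O4 and the two methyl groups. The chain runs on from O4 to O8, and O8 ends with the former H6. Open questions for these notes: how long are the three bonds at the saddle point, and how far has each come? What does the hydrogen do on its way across? Which partner gives electrons? How high is the barrier, and what does it cost to bend each partner into shape?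

Lengths come next. The bond that breaks starts out as S6-H6 at 1.37 Å at the reactant end of the path. The saddle point has lengths of 2.65 Å for C5-S6 and 1.54 Å for O8-H6 and 1.46 Å for S6-H6 at the transition state. At the other end of the path stand C5-S6 at 1.88 Å at the product end of the path and O8-H6 at 0.98 Å.

For how far each bond has come, a note on conventions: the bond orders are of Wiberg's kind, in the IAO basis and the charges are IAO charges, at B3LYP-D3(BJ)/def2-SVP. The transition state carries a C5-S6 bond order of 0.25 at the transition state, an O8-H6 bond order of 0.23 and an S6-H6 bond order of 0.74. The drawn double bond stands at a C5-O4 bond order of 1.38. Counted as progress, the three forming and breaking bonds have made 23% of their change in bond order on average, and the saddle point is early.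

Now the hydrogen. O8-H6 and S6-H6 are about equally far along at the transition state, and along the path O8-H6 and S6-H6 change together. The path runs in one stage. What moves at the saddle point? It has a single imaginary frequency of 334i cm-1, and O8-H6 makes up 73% of the stretching of the three forming and breaking bonds in the imaginary mode.

Which partner gives electrons? The gap from the HOMO of partner B to the LUMO of partner A at B3LYP-D3(BJ)/def2-SVP, 4.7 eV, is smaller than the gap from the HOMO of partner A to the LUMO of partner B at B3LYP-D3(BJ)/def2-SVP, 6.7 eV. The sulfur charges go beside that: the calculation has S6 with a charge of -0.16 e at the reactant end of the path and S6 with a charge of -0.13 e at the transition state.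

Now the height. Unless something else is named, an energy here is an electronic energy at ωB97X-D/def2-SVP on geometries from B3LYP-D3(BJ)/def2-SVP in the gas phase and a barrier is counted from the separated molecules. The step has a barrier of -5.1 kcal/mol at ωB97X-D/def2-SVP//B3LYP-D3(BJ)/def2-SVP in the gas phase, in electronic energy, above the separated molecules. Next comes a barrier of 5.3 kcal/mol at ωB97X-D/def2-SVP//B3LYP-D3(BJ)/def2-SVP in the gas phase, in electronic energy, above the complex of the two partners. Keep basis-set superposition in mind: with a double-zeta basis, partners that sit close use each other's basis functions, so the complex and the saddle point both come out a few kcal/mol too low relative to the separated molecules. Counted from the separated molecules this barrier is negative: the two first bind to a complex 10.4 kcal/mol below them, and the saddle point still lies below where they started.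

What does the bending cost each partner? The electronic distortion energy of partner B at B3LYP-D3(BJ)/def2-SVP in the gas phase, 4.6 kcal/mol, is smaller than that of partner A, 10.0 kcal/mol. Against that stands an electronic interaction energy of -22.9 kcal/mol between the two distorted partners at the transition state at B3LYP-D3(BJ)/def2-SVP in the gas phase.

Where does the step end? Between the two sides lies a -42.5 kcal/mol reaction energy at ωB97X-D/def2-SVP//B3LYP-D3(BJ)/def2-SVP in the gas phase, in electronic energy, between the separate, relaxed molecules of the two sides.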